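Which bonds change in this step, and what is its barrier? The reactant `C[C:8]#[N+:2][CH-:5]/[CH:3]=[C:10](/C1CCCC1)[CH3:7]` has a methyl group on the nitrile carbon C8, and a cyclopentyl group and the methyl carbon C7 on the alkene carbon C10; the product is `C/[CH:8]=[N:2]/[CH:5]=[CH:3]\[C:10](C1CCCC1)=[CH2:7]`. As drawn, from left to right, this step is a [1,6] shift of hydrogen from a methyl group, cis to the dipole on the far carbon of the vinyl group, to the nitrile carbon of a C-vinyl nitrile ylide, giving a 2-azatriene. In the reactant, six carbon and nitrogen atoms make up the open chain C8, N2, C5, C3, C10, C7. C8 is triply bonded to N2, which carries the formal positive charge, and C5, with one hydrogen, carries the formal negative charge. C3 and C10 share the drawn double bond. H7 passes from C7 to C8: the H7-C7 bond breaks and the H7-C8 bond forms. C7 becomes a methylene end, as C7-C10 rises to a double bond. C10-C3 drops to a single bond, and C3-C5 rises to a double bond. The carbon-nitrogen link at C8 is drawn triple in the reactant and double in the product, whose structure carries no formal charges. In the product, C8 bears its methyl group and the former H7.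

The geometries are those optimised in the gas phase, and a solvent model enters by single-point energies on them; one level serves throughout, B3LYP-D3(BJ)/def2-SVP, and the energies are electronic; every barrier is taken from the reactant at its lowest located minimum. This step's barrier is 13.8 kcal/mol in the gas phase and 14.4 kcal/mol in a conductor-like polarizable continuum model of toluene; the shift with the change of medium is +0.6 kcal/mol. Looking at all 166 counted steps of this class, the shifts centre on a median of +0.6 kcal/mol, with eight of ten inside +0.4 kcal/mol to +0.8 kcal/mol; this step, itself counted, lies within that span. If a further step of this class is in question, add 0.6 kcal/mol to the value in the gas phase, and the result estimates that step's barrier in the conductor-like model of toluene, plus or minus 0.2 kcal/mol, the farthest that the span runs from its median; the margin tells how well the one medium's barrier can stand in for the other's, nothing on the continuum model's accuracy. Put to this step, the rule gives 13.8 kcal/mol plus 0.6 kcal/mol, or 14.4 kcal/mol: to the tenth the barrier computed in the conductor-like model of toluene; without the 0.6 kcal/mol of the rule the gap is 0.6 kcal/mol.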